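I begin with the drawing of the chloro member: `O=c1o[cH:6][cH:3][cH:2][c:1]1Cl.FC(F)[C:7]#[CH:5]>>O=C1O[C@H:6]2[CH:3]=[CH:2][C@:1]1(Cl)[C:7](C(F)F)=[CH:5]2`. I take the two molecules apart. The ring is `O=c1o[cH:6][cH:3][cH:2][c:1]1Cl`. It has six atoms, one of them an oxygen, and a carbonyl carbon sits beside that oxygen. C1 carries the chlorine and stands next to the carbonyl carbon. C6 carries a hydrogen and stands next to the ring oxygen. C2 and C3 lie between them, each with a hydrogen. The alkyne is `[CH:5]#[C:7]C(F)F`. C7 carries the difluoromethyl group. C5 carries a hydrogen.

Now I commit to what must happen. Two bonds form: C1-C7 and C6-C5. The alkyne bridges the ring from C1 to C6. C2-C3 rises to a double bond. C1-C2 drops to a single bond. C3-C6 drops to a single bond. C7-C5 is a triple bond in the alkyne and a double bond in the product. That gives the bridged lactone `O=C1O[C@H]2C=C[C@]1(Cl)C(C(F)F)=C2`.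

Next, what differs. The alkyne stays the same in all four members. Only the group on C1 changes. The other three rings are `O=c1o[cH:6][cH:3][cH:2][c:1]1C(F)(F)F`, `O=c1o[cH:6][cH:3][cH:2][c:1]1F` and `C[Si](C)(C)[c:1]1[cH:2][cH:3][cH:6]oc1=O`: the trifluoromethyl, fluoro and trimethylsilyl members. The group sits directly on a reacting atom. That atom bonds to C7, and C7 carries the difluoromethyl group. I sort the members by what is attached to C1. The chloro and fluoro members have a halogen atom there. The trifluoromethyl member has a carbon with three fluorines. The trimethylsilyl member has a silicon with three methyl groups.

What would one expect from the structures alone? The forecaster reasoned that the group would act in two ways. It thought that the group would tune the electron supply of the ring and would get in the way of the difluoromethyl group at the new bond. The forecaster argued that both molecules were electron-poor. The forecaster expected that the chloro member would have the lowest barrier. It reasoned that chlorine would be the mild case, with a gentle pull and a small push back through its lone pairs. Fluorine should sit a little above chlorine. The forecaster reasoned that fluorine would drain the end of the ring harder. The trimethylsilyl member should come third, above the two halogens for its size. The trifluoromethyl member should have the highest barrier. The forecaster reasoned that its strong pull would lower the reactivity of the ring and that its fluorines would sit close to the difluoromethyl group.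

Before any energy, one convention: unless something else is named, an energy here is an electronic energy at ωB97M-V/def2-TZVP on geometries from B3LYP-D3(BJ)/def2-SVP in the gas phase, and a barrier is counted from the separated molecules.

Now the barriers themselves. The blind forecast that the barriers would rise in the order the chloro member, the fluoro member, the trimethylsilyl member and the trifluoromethyl member does not hold: in rising order of the barrier in electronic energy above the separated molecules at ωB97M-V/def2-TZVP//B3LYP-D3(BJ)/def2-SVP in the gas phase: the fluoro member, 19.4 kcal/mol; the chloro member, 20.9 kcal/mol; the trimethylsilyl member, 22.0 kcal/mol, and the trifluoromethyl member, 22.6 kcal/mol, about the same. The four barriers span a range of 3.2 kcal/mol between the lowest and the highest value of the barrier in electronic energy above the separated molecules at ωB97M-V/def2-TZVP//B3LYP-D3(BJ)/def2-SVP in the gas phase in the series.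

Now the reaction energies. In rising order of the reaction energy in electronic energy between the separate, relaxed molecules of the two sides at ωB97M-V/def2-TZVP//B3LYP-D3(BJ)/def2-SVP in the gas phase: the fluoro member, -43.9 kcal/mol; the chloro member, -41.8 kcal/mol, and the trifluoromethyl member, -41.3 kcal/mol, about the same; the trimethylsilyl member, -39.4 kcal/mol.

Does the reaction energy go along with the barrier here?

Among the four members, in every pair that differs in both, the lower barrier in electronic energy above the separated molecules at ωB97M-V/def2-TZVP//B3LYP-D3(BJ)/def2-SVP in the gas phase goes with the lower reaction energy between the separate, relaxed molecules of the two sides; in one further pair the barrier differs though the reaction energy does not.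

I turn to the transition state. By bond order is meant the Wiberg bond order in the IAO basis, at B3LYP-D3(BJ)/def2-SVP. The transition state is early in all four members.

How far have the forming bonds come in each member? On average the two forming bonds stand at 33% of their change in bond order at the transition state of the chloro member, and on average the two forming bonds stand at 34% of their change in bond order at the transition state of the trifluoromethyl member. Then the other two: on average the two forming bonds stand at 32% of their change in bond order at the transition state of the fluoro member, and on average the two forming bonds stand at 33% of their change in bond order at the transition state of the trimethylsilyl member. I take the separate bonds in the fluoro member: C1-C7 stands at 27% of its change in bond order at the transition state of the fluoro member, and C6-C5 stands at 37% of its change in bond order.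

How evenly do the two bonds change? Here I find a synchronicity of 0.78 at the transition state of the chloro member and a synchronicity of 0.81 at the transition state of the trifluoromethyl member. Beside these stand a synchronicity of 0.84 at the transition state of the fluoro member and a synchronicity of 0.81 at the transition state of the trimethylsilyl member.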